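The bonds to make and break, read off `C/[N:2]=[N+:8](\C)[N-:3]C(=O)C(F)(F)F.c1csc([C:4]#[CH:5])c1>>C[N:2]1[N:8](C)[N:3](C(=O)C(F)(F)F)[C:4](c2cccs2)=[CH:5]1`: N2-C5 and N3-C4 form, N2-N8 drops to a single bond, C5-C4 drops to a double bond, and no bond breaks outright. The step drawn here, read from left to right, is a 1,3-dipolar cycloaddition of an azimine to an alkyne. The azimine is an open chain of three nitrogens, running N2, N8, N3. N2 carries a methyl group and is drawn double-bonded to N8. N8, the middle atom, carries the second methyl group and the formal positive charge. N3, at the other end of the chain, carries the formal negative charge and a trifluoroacetyl group, attached through its carbonyl carbon. N8-N3 is drawn as a single bond on both sides of the arrow. The alkyne is a terminal one, with a triple bond between C4 and C5. C5 carries a hydrogen, and C4 carries a thiophene ring, attached through the ring carbon next to sulfur. The drawing fixes how the ends pair up: the methyl-bearing N2 meets the hydrogen-bearing C5, and the acyl-bearing N3 meets the thiophene-bearing C4. At the saddle point the reacting atoms N2, N8, N3, C4 and C5 form a ring of five atoms. The product's new feature is a five-membered ring of three nitrogens and two carbons, with every substituent still on the atom that carried it, and it has no formal charges. Counted from the separated molecules: electronic energies, gas phase, geometries from B3LYP-D3(BJ)/def2-SVP throughout. This step's barrier reads 5.0 kcal/mol at B3LYP-D3(BJ)/def2-SVP and 11.3 kcal/mol at B3LYP-D3(BJ)/def2-TZVP, a move by +6.3 kcal/mol. The class's own record, 255 steps computed alike: a median move of +5.2 kcal/mol, eight of ten from +3.7 kcal/mol to +6.3 kcal/mol: this step lies at the upper edge of that span. The barrier at B3LYP-D3(BJ)/def2-SVP with the class's median added came within 1.5 kcal/mol of the barrier at B3LYP-D3(BJ)/def2-TZVP in eight of ten or more of these steps: allow for as much on a next step of the class. Tried on this step: 10.2 kcal/mol expected, 11.3 kcal/mol found at B3LYP-D3(BJ)/def2-TZVP: off by 1.1 kcal/mol, inside the allowance.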